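Notes to self on the fragmentation of `CC(C)(O)C(C)(O)C#N`. What the forecaster could see: the drawn structures, the list of bonds that change, and the method and medium of the question. What it could see beyond that: nothing, not a single calculated number. The labelled reaction is `C[C:8](O)([C:9]#N)[C:6](C)(C)[OH:3]>>C[C:8](O)=[C:6](C)C.N#[C:9][OH:3]`.

Reading the drawing. The reactant `C[C:8](O)([C:9]#N)[C:6](C)(C)[OH:3]` carries a hydroxyl group and the cyano group on C8. The neighbouring carbon C6 carries two methyl groups and the hydroxyl oxygen O3. The products are `C[C:6](C)=[C:8](C)O` and `N#[C:9][OH:3]`. To get there, O3-C9 forms, C8-C9 breaks and C6-O3 breaks, while C8-C6 rises to a double bond. The second hydroxyl group stays on C8. The reacting atoms O3, C9, C8 and C6 close a ring of four atoms at the transition state.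

Now the forecast, retold. The forecaster pictured a single motion in which O3 would swing over to C9 while the two old bonds stretch. The forecaster argued that a four-centre arrangement should suit a smooth exchange of bonds poorly. It reasoned that the cyano carbon would be a weak electrophile toward a neutral alcohol oxygen. It thought the oxygen would have to leave a tertiary carbon with no assistance, and that the cyano carbon would have to change hybridisation as the oxygen attaches. The forecaster judged that the methyl groups and the hydroxyl group on C8 should give some help to the developing double bond and to positive character at C6, but it thought this help would not be enough to offset the other costs. The barrier was therefore expected to be large in the absence of any catalyst. On geometry, the forecaster expected the breaking carbon-oxygen bond to be clearly stretched yet still interacting. The forming carbon-oxygen bond was expected to be only partially made, still well away from its final length. The forecaster concluded that bond making and bond breaking would both be about midway, and that the transition state should be called central.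

On to the calculated geometry, bond by bond. C6-O3 starts with a C6-O3 distance of 1.42 Å at the reactant end of the path, and the optimised saddle point has a C6-O3 distance of 1.97 Å at the transition state. For this bond, the forecast of 1.98 Å for C6-O3 was 0.01 Å too long, which counts as a hit. The new bond comes next: the saddle point shows an O3-C9 distance of 1.52 Å, and the path ends with an O3-C9 distance of 1.28 Å at the product end of the path. The blind forecast of 1.85 Å for O3-C9 at the transition state was 0.33 Å too long. The third bond goes from a C8-C9 distance of 1.49 Å at the reactant end of the path to a C8-C9 distance of 1.57 Å at the transition state. The saddle point itself carries a single imaginary frequency of 579i cm-1.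

How far has each bond come? A convention to note down: charges are IAO charges and bond orders are Wiberg bond orders in the IAO basis, at B3LYP-D3(BJ)/def2-SVP. In those terms C6-O3 has made 60% of its change in bond order at the transition state, and O3-C9 has made 57% of its change in bond order. For the carbon-carbon bond to the cyano group, C8-C9 has made 18% of its change in bond order. As for the sequence, along the path C6-O3 and O3-C9 change together, and along the path C8-C9 lags behind C6-O3. Over all three, the three forming and breaking bonds have made 45% of their change in bond order on average at the transition state. Where the saddle point sits on the path: the blind forecast that the transition state would be central holds: the saddle point is central.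

Finally the energies. The convention again, so I do not mix things up later: energies are given in electronic energy at ωB97M-V/def2-TZVP//B3LYP-D3(BJ)/def2-SVP in the gas phase, unless something else is named, and a barrier is counted from the minimum at the reactant end of the path. The reaction as a whole comes with a reaction energy of 20.9 kcal/mol in electronic energy between the minima at the two ends of the path at ωB97M-V/def2-TZVP//B3LYP-D3(BJ)/def2-SVP in the gas phase. Two other methods for reference: the climb comes out as a 66.2 kcal/mol barrier in electronic energy above the minimum at the reactant end of the path at B3LYP-D3(BJ)/def2-SVP in the gas phase. A second functional yields a 75.9 kcal/mol barrier in electronic energy above the minimum at the reactant end of the path at M06-2X/def2-TZVP//B3LYP-D3(BJ)/def2-SVP in the gas phase. The value to keep is a 72.6 kcal/mol barrier in electronic energy above the minimum at the reactant end of the path at ωB97M-V/def2-TZVP//B3LYP-D3(BJ)/def2-SVP in the gas phase. Set against that number, the blind forecast of 58.0 kcal/mol for the barrier in electronic energy above the minimum at the reactant end of the path at ωB97M-V/def2-TZVP//B3LYP-D3(BJ)/def2-SVP in the gas phase was 14.6 kcal/mol too low.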